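`C[N@@+:1](c1ccccc1)([CH2:5][C:9]#[CH:7])[O-:6]>>C[N:1](c1ccccc1)[O:6][CH:7]=[C:9]=[CH2:5]`

`C[N@@+:1](c1cc(F)cc(F)c1)([CH2:5][C:9]#[CH:7])[O-:6]>>C[N:1](c1cc(F)cc(F)c1)[O:6][CH:7]=[C:9]=[CH2:5]`

One class holds both reactions shown: taken from left to right as drawn, either one is a [2,3] shift of propargylamine N-oxides to O-allenyl hydroxylamines.

The reacting atoms are the same in the phenyl member and the 3,5-difluorophenyl member. On the left-hand side of each stands an amine oxide: N1 carries a formal positive charge and O6 a formal negative one. N1 also holds a methyl group, an aryl ring and a propargyl chain, which runs through the methylene carbon C5 to the alkyne carbons C9 and C7, with C7 at the terminal end. On the right-hand side of each stands a neutral hydroxylamine, with the two formal charges gone and an allene chain on O6: C7 is bonded to O6, then comes C9, then C5 as the methylene end. In both reactions, C7-O6 is a new bond and C5-N1 breaks. C9-C5, a single bond on the left, rises to a double bond. C7-C9 is a triple bond on the left and a double bond on the right.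

The one group changed is the aryl ring on N1: a phenyl ring in the phenyl member, a ring with two fluorine atoms in the 3,5-difluorophenyl member. On both sides the ring is bonded directly to N1, an atom whose bond to C5 breaks. The fluorine atoms stand further off, on the two ring carbons meta to the carbon bonded to N1.

The level B3LYP-D3(BJ)/def2-SVP and electronic energy are common to the four reaction energies; the structures of reactants and products were optimised once, in the gas phase, and both media use them; lower means further towards the negative; at 1.0 kcal/mol or less apart, two reaction energies are too close to call; right-hand side less left-hand side, taken between the reactant and the product, each at its lowest located minimum: that is either member's reaction energy.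

Taken in the gas phase, the reaction energy is -25.5 kcal/mol in the phenyl member's case and -27.3 kcal/mol in the 3,5-difluorophenyl member's: a difference of 1.8 kcal/mol, and the 3,5-difluorophenyl member lies lower.

For the reaction energy in a conductor-like polarizable continuum model of toluene the calculation returns -22.3 kcal/mol for the phenyl member and -24.1 kcal/mol for the 3,5-difluorophenyl member; the two differ by 1.8 kcal/mol, with the 3,5-difluorophenyl member the lower.

Run the 3,5-difluorophenyl member's reaction forwards and the phenyl member's backwards, on paper: the energy of that exchange is the 3,5-difluorophenyl member's reaction energy less the phenyl member's.

The shifts from the gas phase to the conductor-like model of toluene are +3.2 kcal/mol (the phenyl member) and +3.2 kcal/mol (the 3,5-difluorophenyl member): the difference stays at -1.8 kcal/mol, the same to the tenth.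

For 46 counted pairs from 36 reactions of the class, one reaction energy shifts by 3.6 kcal/mol and a pair's difference by 0.2 kcal/mol (median sizes); in eight pairs out of ten the difference changes by 0.5 kcal/mol at most; a lower member can be named in the gas phase in 25 pairs: in the conductor-like model of toluene the same member is lower in 23, the other in none, and the call is too close in 2; this pair was itself counted for the class.

For a pair of the class that was not counted, the difference in the gas phase is kept as the estimate in the conductor-like model of toluene, with 0.5 kcal/mol either way covering eight cases out of ten; of the 25 ranked pairs the ranking survives in 23; for a single reaction energy the median shift is 3.6 kcal/mol: at least twice a difference's 0.2 kcal/mol; agreement between the two settings is counted; the accuracy of the continuum model is a separate matter.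

The rule holds exactly here: the difference is the same to the tenth at both settings; and the 3,5-difluorophenyl member keeps the lower reaction energy from the gas phase to the conductor-like model of toluene.

How often such an estimate holds was counted on some computed cases of the class; for further cases it may hold less often.

On the same geometries the more reliable ωB97M-V/def2-TZVP gives gas-phase reaction energies of -18.3 kcal/mol for the phenyl member and -20.1 kcal/mol for the 3,5-difluorophenyl member.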